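As drawn in `O=C1CC[N+:5](=[CH2:1])[N-:2]1.CC(C)OC[C:3]#[CH:4]>>CC(C)OC[C:3]1=[CH:4][CH2:1][N:5]2CCC(=O)[N:2]21`, the methylene carbon C1 is doubly bonded to the ring nitrogen N5, which carries the formal positive charge. N5 is bonded to N2, which carries the formal negative charge and sits next to the carbonyl carbon of the same five-membered ring. In the other molecule the triple bond joins C4, the terminal carbon with its one hydrogen, to the internal carbon C3, which bears a methylene group linked through oxygen to an isopropyl group.

As drawn, from left to right, this step is a 1,3-dipolar cycloaddition of an azomethine imine to an alkyne.

C1-C4 and N2-C3 are the two new bonds, and C1-N5 drops to a single bond.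

What height should the barrier have? The forecaster reasoned that conjugation with the carbonyl would stabilise the dipole and raise the barrier. The forecaster judged the alkyne unactivated, since its ether group would not conjugate with the triple bond. The forecaster expected an exothermic reaction, since an alkyne pi bond would be consumed and a conjugated double bond would remain.

Unless something else is named, an energy here is an electronic energy at ωB97M-V/def2-TZVP on geometries from B3LYP-D3(BJ)/def2-SVP in the gas phase and a barrier is counted from the separated molecules. The calculation arrives at a barrier that comes to 9.2 kcal/mol above the separated molecules, in electronic energy at ωB97M-V/def2-TZVP//B3LYP-D3(BJ)/def2-SVP in the gas phase. The blind forecast of 18.0 kcal/mol for the barrier in electronic energy above the separated molecules at ωB97M-V/def2-TZVP//B3LYP-D3(BJ)/def2-SVP in the gas phase lies 8.8 kcal/mol over the calculated value.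

This is one number for the saddle point among several, and the kinds of energy come first. The next kind in the series brings a barrier that comes to 10.9 kcal/mol above the separated molecules, in electronic energy with zero-point energy at ωB97M-V/def2-TZVP//B3LYP-D3(BJ)/def2-SVP in the gas phase. Next on the ladder stands a barrier that comes to 10.2 kcal/mol above the separated molecules, in enthalpy at ωB97M-V/def2-TZVP//B3LYP-D3(BJ)/def2-SVP in the gas phase.

The free energy of activation is the difference in free energy between the transition state and the starting point of the count, at a chosen temperature and standard state. For this step the calculation has a barrier that comes to 25.5 kcal/mol above the separated molecules, in free energy (harmonic, 1 atm) at ωB97M-V/def2-TZVP//B3LYP-D3(BJ)/def2-SVP in the gas phase. A different treatment of the low modes brings a barrier that comes to 25.4 kcal/mol above the separated molecules, in free energy (low modes after Grimme, 1 atm) at ωB97M-V/def2-TZVP//B3LYP-D3(BJ)/def2-SVP in the gas phase. A change of standard state, with the harmonic treatment restored, brings a barrier that comes to 23.6 kcal/mol above the separated molecules, in free energy (harmonic, 1 M) at ωB97M-V/def2-TZVP//B3LYP-D3(BJ)/def2-SVP in the gas phase. With both changes in place the saddle point stands at a barrier that comes to 23.5 kcal/mol above the separated molecules, in free energy (low modes after Grimme, 1 M) at ωB97M-V/def2-TZVP//B3LYP-D3(BJ)/def2-SVP in the gas phase.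

So far every barrier has been counted from the separated molecules. The complex of the two partners offers a second zero, the minimum at the reactant end of the path. Counted this way, the saddle point stands at a barrier that comes to 15.5 kcal/mol above the complex of the two partners, in electronic energy at ωB97M-V/def2-TZVP//B3LYP-D3(BJ)/def2-SVP in the gas phase. The same zero also carries a barrier that comes to 18.6 kcal/mol above the complex of the two partners, in free energy (harmonic, 1 atm) at ωB97M-V/def2-TZVP//B3LYP-D3(BJ)/def2-SVP in the gas phase.

The last question is where the step leads. The step has a reaction energy that comes to -51.8 kcal/mol between the minima at the two ends of the path, in electronic energy at ωB97M-V/def2-TZVP//B3LYP-D3(BJ)/def2-SVP in the gas phase. The calculation finds a reaction energy that comes to -61.2 kcal/mol between the separate, relaxed molecules of the two sides, in electronic energy at ωB97M-V/def2-TZVP//B3LYP-D3(BJ)/def2-SVP in the gas phase. The blind forecast of -45.0 kcal/mol for the reaction energy in electronic energy between the separate, relaxed molecules of the two sides at ωB97M-V/def2-TZVP//B3LYP-D3(BJ)/def2-SVP in the gas phase lies 16.2 kcal/mol over the calculated value.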